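What could the forecaster see, and what was hidden? It saw the drawn structures: the reactant `O[N:5]1[CH:7]=N[NH:6][NH:2]1`, a ring of five atoms with a hydroxyl group on N5, and the two products `[H]/N=N\O` and `C1=NN1`. It was given the bonds that change, the method and the medium. It saw no energy, no length and no bond order. Written with labels, the step is `O[N:5]1[CH:7]=N[NH:6][NH:2]1>>[H]/[N:2]=[N:5]\O.N1=[CH:7][NH:6]1`.

What can anyone read off these drawings? N6-C7 forms and so closes a ring of three atoms, made of C7, N6 and the unlabelled ring nitrogen. N5-C7 breaks. N2-N6 breaks. The atoms N2 and N5, with the hydroxyl group still on N5, leave as the second fragment. The drawings tell nothing about how high the saddle point lies or what it looks like.

From the structures the forecaster reasoned that the lone pair on N6 would attack C7 while the two ring bonds loosen. It thought the hydroxyl group on N5 would help the release of the nitrogen-carbon bond. The forecaster argued that the imine nitrogen next to C7 should keep that carbon short of electrons. It expected the small unsaturated ring of the product to be costly to close. The forecaster reasoned that two single bonds would be given up for one new single bond and one pi bond. It therefore expected a step strongly uphill in energy. The forecaster pictured a transition state that would already look like the product. It expected N5-C7 to be stretched well beyond an ordinary single bond there, and it expected N6-C7 to be fairly well advanced. From the cost of the ring and the two broken bonds it guessed a barrier, and it guessed that the transition state would be late.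

What has to be known about the geometry? The reacting atoms at the saddle point form a ring of four atoms. The closing bond is a good place to start. The optimised saddle point has an N6-C7 distance of 1.64 Å at the transition state, against an N6-C7 distance of 1.41 Å at the product end of the path. On this closing bond, the blind forecast of 1.85 Å for N6-C7 at the transition state was 0.21 Å too long.

How far has the nitrogen-carbon bond opened? The calculation finds an N5-C7 distance of 1.44 Å at the reactant end of the path and an N5-C7 distance of 1.53 Å at the transition state. The forecast of 2.05 Å for N5-C7 was 0.52 Å too long.

And the nitrogen-nitrogen bond that has to go? Its computed values are an N2-N6 distance of 1.47 Å at the reactant end of the path and an N2-N6 distance of 1.47 Å at the transition state.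

Lengths alone leave open how much bonding has changed. A word on definitions is needed here: the bond orders are of Wiberg's kind, in the IAO basis and the charges are IAO charges. At the saddle point the analysis yields an N6-C7 bond order of 0.59 at the transition state and an N5-C7 bond order of 0.86. Counted as progress, N6-C7 has made 53% of its change in bond order, while N5-C7 has made 14% of its change in bond order. For the third bond, N2-N6 has made -1% of its change in bond order. On average the three forming and breaking bonds stand at 22% of their change in bond order. As to the course of the path, the path runs in two stages through a single transition state, with no minimum between them. Where along the path does the saddle point then stand? The blind forecast that the transition state would be late does not hold: the transition state is early.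

What remains is the height. One convention is wanted for that: unless something else is named, an energy here is an electronic energy at B3LYP-D3(BJ)/def2-SVP in the gas phase, and a barrier is counted from the minimum at the reactant end of the path. Between the two ends, the computed profile has a reaction energy in electronic energy between the minima at the two ends of the path at B3LYP-D3(BJ)/def2-SVP in the gas phase that comes to 27.4 kcal/mol. The climb to the saddle point comes out as a barrier in electronic energy above the minimum at the reactant end of the path at B3LYP-D3(BJ)/def2-SVP in the gas phase that comes to 83.4 kcal/mol. Concerning that height, the blind forecast of 52.0 kcal/mol for the barrier in electronic energy above the minimum at the reactant end of the path at B3LYP-D3(BJ)/def2-SVP in the gas phase was 31.4 kcal/mol too low.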